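Start with the bonds you have to make and break in `C/[N:1]=[CH:5]/[N-:8][N+:3]#[C:7]C(F)(F)F>>C[n:1]1[cH:5][n:8][n:3][c:7]1C(F)(F)F`. C7-N1 forms, and nothing breaks. C5-N1 drops to a single bond and N8-C5 rises to a double bond, while C7-N3, a triple bond on the left, stands as a double bond in the ring on the right. What do you get from all this? A five-membered ring of N1, C5, N8, N3 and C7, with the methyl group on N1 and the trifluoromethyl group on C7.

As drawn, from left to right, this step is a ring closure of an N-imidoyl nitrile imine to a 4H-1,2,4-triazole.

Two questions lie open. How high is the saddle point on the way to that ring? And how many different numbers can honestly be called its barrier?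

You need a convention to answer either one: the level is ωB97M-V/def2-TZVP//B3LYP-D3(BJ)/def2-SVP in the gas phase and the energies are given in electronic energy, unless something else is named; a barrier is counted from the minimum at the reactant end of the path. Take the bare electronic energy, and the step has a barrier in electronic energy above the minimum at the reactant end of the path at ωB97M-V/def2-TZVP//B3LYP-D3(BJ)/def2-SVP in the gas phase that comes to 5.0 kcal/mol. What happens when you bring in the vibrations? Put zero-point energy in, and the step shows a barrier in electronic energy with zero-point energy above the minimum at the reactant end of the path at ωB97M-V/def2-TZVP//B3LYP-D3(BJ)/def2-SVP in the gas phase that comes to 4.6 kcal/mol. Move on to enthalpy, and you meet a barrier in enthalpy above the minimum at the reactant end of the path at ωB97M-V/def2-TZVP//B3LYP-D3(BJ)/def2-SVP in the gas phase that comes to 4.1 kcal/mol.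

Now for the quantity you will hear about in every discussion of rates. The free energy of activation is the free-energy gap between the transition state and the reactant at a given temperature and standard state, the quantity a rate is reckoned from. What is it for this step? With harmonic vibrations the step has a barrier in free energy (harmonic, 1 atm) above the minimum at the reactant end of the path at ωB97M-V/def2-TZVP//B3LYP-D3(BJ)/def2-SVP in the gas phase that comes to 6.0 kcal/mol. And with another treatment of the low modes? The calculation then has a barrier in free energy (low modes after Grimme, 1 atm) above the minimum at the reactant end of the path at ωB97M-V/def2-TZVP//B3LYP-D3(BJ)/def2-SVP in the gas phase that comes to 5.5 kcal/mol.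

Does the standard state change anything? Go back to the harmonic treatment, and the step carries a barrier in free energy (harmonic, 1 M) above the minimum at the reactant end of the path at ωB97M-V/def2-TZVP//B3LYP-D3(BJ)/def2-SVP in the gas phase that comes to 6.0 kcal/mol. With the low modes after Grimme, you arrive at a barrier in free energy (low modes after Grimme, 1 M) above the minimum at the reactant end of the path at ωB97M-V/def2-TZVP//B3LYP-D3(BJ)/def2-SVP in the gas phase that comes to 5.5 kcal/mol. Each of these numbers belongs to one and the same saddle point.

Where does the step lead, then? The path ends with a reaction energy in electronic energy between the minima at the two ends of the path at B3LYP-D3(BJ)/def2-SVP in the gas phase that comes to -60.8 kcal/mol. It also ends with a reaction energy in electronic energy between the minima at the two ends of the path at ωB97M-V/def2-TZVP//B3LYP-D3(BJ)/def2-SVP in the gas phase that comes to -69.3 kcal/mol.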